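The diazo ester `COC(=O)[CH:5]=[N+:4]=[N-:8]` carries its ester group and one hydrogen on C5, and C5 is bonded to N4, which is bonded to the terminal nitrogen N8. As drawn, the formal charges sit on the two nitrogens, positive on N4 and negative on N8. The alkyne `CC[C:7]#[C:1]C` bears a methyl group on C1 and an ethyl group on C7. C5 and N8 are the two ends of the diazo unit that can reach the alkyne, and each of them can meet either C1 or C7, so two orientations exist.

Path 1 is drawn as `COC(=O)[CH:5]=[N+:4]=[N-:8].CC[C:7]#[C:1]C>>CC[C:7]1=[C:1](C)[C@@H:5](C(=O)OC)[N:4]=[N:8]1`. Here C5-C1 forms and N8-C7 forms, and the product `CC[C:7]1=[C:1](C)[C@@H:5](C(=O)OC)[N:4]=[N:8]1` has a ring of five atoms in which the ester-bearing C5 stands next to the methyl-bearing C1 and N8 stands next to the ethyl-bearing C7. Path 2 is drawn as `COC(=O)[CH:5]=[N+:4]=[N-:8].CC[C:7]#[C:1]C>>CC[C:7]1=[C:1](C)[N:8]=[N:4][C@H:5]1C(=O)OC`. Here C5-C7 forms and N8-C1 forms, and the product `CC[C:7]1=[C:1](C)[N:8]=[N:4][C@H:5]1C(=O)OC` has the same five ring atoms with C5 next to the ethyl-bearing C7 and N8 next to the methyl-bearing C1. Each path makes one carbon-carbon bond and one carbon-nitrogen bond. In both products C5-N4 drops to a single bond, and the ring holds one double bond between C1 and C7 and another between N4 and N8.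

The forecaster reasoned that methyl and ethyl would act almost alike on the orbitals of the alkyne. The forecaster argued that the choice would rest on the size of the groups at the two forming bonds. The forecaster judged that C5, with its ester group, would be the larger end of the dipole and N8 the slender end. Methyl, the smaller group, should then sit on the alkyne carbon that meets C5, and that arrangement would be path 1. The ethyl group was expected to be only slightly larger than methyl. The forecaster expected that path 1 would have the lower barrier by a small margin, and that the two barriers would be effectively the same.

Energies are given in electronic energy at ωB97M-V/def2-TZVP//B3LYP-D3(BJ)/def2-SVP in the gas phase and a barrier is counted from the separated molecules, unless something else is named. For the two barriers, the blind forecast that the two barriers would come out about the same holds: the barrier in electronic energy above the separated molecules at ωB97M-V/def2-TZVP//B3LYP-D3(BJ)/def2-SVP in the gas phase on path 1, 21.4 kcal/mol, and that on path 2, 21.3 kcal/mol, are about the same. The barrier in electronic energy above the separated molecules at ωB97M-V/def2-TZVP//B3LYP-D3(BJ)/def2-SVP in the gas phase of path 2 and that of path 1 lie 0.1 kcal/mol apart, which counts as about the same. Path 2 and path 1 lie too close to name a winner.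

In each transition state the reacting atoms form a ring of five atoms, and the carbonyl group on C5 is s-trans, with its oxygen on the side of its bond to C5 away from the double bond C5-N4. The charges are IAO charges and the bond orders are of Wiberg's kind, in the IAO basis, at B3LYP-D3(BJ)/def2-SVP. How far have the bonds come at these two points? The transition state is early in both paths. At the transition state of path 1, C5-C1 and N8-C7 are about equally far along. The two paths are about the same in the mean share of their change in bond order that the two forming bonds have made, the charge on C5, the charge on N8 and the synchronicity, all at the transition state.

The two alkyne carbons are the atoms that trade partners between the paths. Path 1 shows a charge of -0.06 e on C1 at the transition state of path 1 beside a charge of -0.07 e on C7. Path 2 shows a charge of -0.07 e on C7 at the transition state of path 2 beside a charge of -0.07 e on C1.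

The two ring products come next. The reaction energy in electronic energy between the separate, relaxed molecules of the two sides at ωB97M-V/def2-TZVP//B3LYP-D3(BJ)/def2-SVP in the gas phase on path 1, -48.5 kcal/mol, and that on path 2, -48.3 kcal/mol, are about the same. A last question is how the barriers look with the method used for the geometries. The barrier in electronic energy above the separated molecules at B3LYP-D3(BJ)/def2-SVP in the gas phase on path 1, 17.0 kcal/mol, and that on path 2, 16.9 kcal/mol, are about the same.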